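`CC(C)[N+:3]([B-:2](F)(F)[CH2:8][CH:4]=[CH2:7])=[CH2:6]`

You have to make C7-C6 and break C8-B2 in this reaction: `CC(C)[N+:3]([B-:2](F)(F)[CH2:8][CH:4]=[CH2:7])=[CH2:6]>>CC(C)[N:3]([B:2](F)F)[CH2:6][CH2:7][CH:4]=[CH2:8]`. As drawn, from left to right, this step is a transfer of the allyl group from boron to the imine carbon within the adduct of an allylborane with an imine, over a ring of six, giving an aminoborane. What do you see in the reactant? B2 has four neighbours, namely two fluorines, N3 and the methylene carbon C8, and it carries the formal negative charge. N3 carries the formal positive charge; it bears an isopropyl group and B2, and it is double-bonded to the methylene carbon C6. From C8 the allyl group runs on to C4, which is double-bonded to the terminal carbon C7. Which allyl carbon bonds to C6? It is C7, the terminal one, while C8 is the carbon that leaves boron. What else do you have to redraw? C7-C4 drops to a single bond, C4-C8 rises to a double bond, and N3-C6 drops to a single bond. And what is new in the product, `[CH2:8]=[CH:4][CH2:7][CH2:6][N:3]([B:2](F)F)C(C)C`? The formal charges are gone, B2 has three neighbours, and C6 now bears the chain through C7, with its double bond between C4 and C8. Geometries from B3LYP-D3(BJ)/def2-SVP; on them electronic energies in the gas phase, barriers from the reactant at its lowest located minimum. This step's barrier is 8.4 kcal/mol at B3LYP/def2-SVP and 7.1 kcal/mol at B3LYP-D3(BJ)/def2-SVP: it moves by -1.3 kcal/mol. In its class 192 steps are computed alike, median move -1.5 kcal/mol; eight of ten of those steps lie between -2.7 kcal/mol and -0.6 kcal/mol: this step lies inside that span. For a next step of this class computed alike, add the class's median to its barrier at B3LYP/def2-SVP and allow 1.2 kcal/mol either way for the barrier at B3LYP-D3(BJ)/def2-SVP: no fewer than eight of ten counted steps lay within the allowance. With nothing added this step's barriers at B3LYP/def2-SVP and at B3LYP-D3(BJ)/def2-SVP lie 1.3 kcal/mol apart; adding the median gives 6.9 kcal/mol and leaves 0.2 kcal/mol: within the allowance. This step is one of the 192 steps counted.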